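Which bonds change in the step `COC(=O)[C:7]#[N+:2][N-:1]C.N#C[C:4]#[CH:5]>>COC(=O)[c:7]1[n:2][n:1](C)[c:4](C#N)[cH:5]1`, and how high is its barrier under the conditions computed?

Two bonds have to be made, C7-C5 and N1-C4, and none has to be broken outright. C7-N2 and C5-C4 are drawn as triple bonds in the reactants and as ring bonds in the product, so each stays in place with its order reduced. The reactant `C[N-:1][N+:2]#[C:7]C(=O)OC` offers a reacting chain of three atoms: C7, N2 and N1. C7 carries the methyl ester group and is triply bonded to N2. N2 bears a formal positive charge, and N1 bears a formal negative charge and a methyl group. The reactant `[CH:5]#[C:4]C#N` offers two reacting atoms, C5 and C4, joined by a triple bond. C5 is the terminal carbon and carries a hydrogen, and C4 carries the cyano group, which keeps its own triple bond.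

Three atoms and two atoms make five, so the two new bonds close a ring: C7 joins C5 at one end of the chain, and N1 joins C4 at the other. Atom by atom, C7 starts with the ester carbon and N2 as neighbours and takes C5 as a third. N1 starts with N2 and the methyl carbon and takes C4. C4 starts with C5 and the cyano carbon and takes N1. C5 starts with C4 and its hydrogen and takes C7. N2 takes no new neighbour and stays between C7 and N1.

In the product `COC(=O)[c:7]1[cH:5][c:4](C#N)[n:1](C)[n:2]1` the ring runs C7, N2, N1, C4, C5 and back to C7, and both nitrogens are drawn neutral. The cyano group and the methyl group stand on neighbouring ring atoms, C4 and N1. At the saddle point the reacting atoms form a ring of five atoms.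

What remains is the height of the barrier at this one saddle point.

Energies are electronic, at B3LYP-D3(BJ)/def2-SVP; the barrier is counted from the complex of the two partners; each number in a solvent rests on single points at the gas-phase geometries and is set against the gas phase; 0.5 kcal/mol or less counts as about the same.

The calculation gives a barrier of 5.1 kcal/mol in the gas phase for this step.

In the conductor-like model acetonitrile leaves the barrier unchanged to the tenth of a kcal/mol and toluene leaves it unchanged to the tenth of a kcal/mol: both count as about the same as in the gas phase.

In SMD acetonitrile lowers the barrier by 0.2 kcal/mol and toluene leaves it unchanged to the tenth of a kcal/mol: both count as about the same as in the gas phase.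

For each solvent the two continuum models, the conductor-like one and SMD, give barriers within 0.5 kcal/mol of each other.

By charge is meant the IAO charge.

The labelled atoms are the ester-bearing carbon C7, the two nitrogens N2 and N1, the cyano-bearing carbon C4 and the terminal carbon C5; at them C7-C5 and N1-C4 form, while the bond order goes down in N2-N1, C7-N2 and C5-C4.

At the transition state the labelled atoms bear about as much charge, signs aside, as at the reactant end of the path.

Take 100 steps computed alike whose labelled atoms bear about as much charge, signs aside, at the transition state: acetonitrile in the conductor-like model lowers the barrier in 51 of them, leaves it about the same in 33 and raises it in 16; this step is among the 33 with about the same barrier; in SMD acetonitrile leaves this step's barrier about the same.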